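Start with the groups on the reacting atoms as drawn: `C[C:2](=[O:4])[N:3](C(F)(F)F)[Si:6](C)(C)C>>C/[C:2]([O:4][Si:6](C)(C)C)=[N:3]\C(F)(F)F`. As drawn, from left to right, this step is a 1,3-shift of a silyl group from nitrogen to oxygen.

The reactant is an acetamide with no hydrogen on its nitrogen. C2 is the carbonyl carbon: it bears a methyl group, a double bond to O4 and a single bond to N3. Besides C2, N3 carries two groups, a trifluoromethyl group and a trimethylsilyl group, whose silicon is Si6. Si6 is bonded to N3 and to three methyl groups, and in the reactant it has no bond to O4. The route from Si6 to O4 runs through N3 and C2. O4 has C2 as its one neighbour. Neither molecule has a ring, and neither carries a formal charge.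

Four bonds change between the labelled atoms. Si6-N3 breaks and Si6-O4 forms. C2-O4 drops to a single bond, and N3-C2 rises to a double bond. The methyl group on C2, the trifluoromethyl group on N3 and the three methyl groups on Si6 stay where they are, with their own bonds as drawn in the reactant. What is new in the product, a silyl imidate, is the silicon-oxygen bond at O4 and the carbon-nitrogen double bond at C2, and N3 now bears the trifluoromethyl group as its one substituent beside C2.

On geometries from B3LYP-D3(BJ)/def2-SVP throughout: electronic energies in the gas phase, with barriers from the reactant at its lowest located minimum. From B3LYP/def2-SVP to B3LYP-D3(BJ)/def2-SVP this step's barrier goes from 14.4 kcal/mol to 15.3 kcal/mol: by +0.9 kcal/mol. For that change the class's median is +1.0 kcal/mol over 92 steps computed alike; eight of ten lie between +0.5 kcal/mol and +1.4 kcal/mol; this step lies inside that span. For a next step of this class computed alike: add the class's median to the barrier at B3LYP/def2-SVP and allow for 0.5 kcal/mol: in eight of ten or more of these steps the sum lay that near the barrier at B3LYP-D3(BJ)/def2-SVP. For this step too the sum came within the allowance: 15.4 kcal/mol, 0.1 kcal/mol from its barrier at B3LYP-D3(BJ)/def2-SVP; with nothing added the two barriers lie 0.9 kcal/mol apart; this step is itself among the 92 steps counted.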